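Groups at the reacting atoms first, read straight off the drawing: `CO[C:9](CCC/[CH:5]=[CH:2]/[CH:4]=[CH2:8])=[CH2:6]>>CO[C@:9]12CCC[C@@H:5]1[CH:2]=[CH:4][CH2:8][CH2:6]2`. The step drawn here, read from left to right, is an intramolecular Diels-Alder reaction.

The reactant is a single open chain. C9 carries a methoxy group and is double-bonded to C6, a methylene end. C8 is the methylene end of the diene, which runs C8, C4, C2, C5. A tether of three methylene groups links C5 to C9, placing the diene at one end of the tether and the methoxy-bearing alkene at the other.

The product has two fused rings: a six-membered ring of C9, C5, C2, C4, C8 and C6, and a five-membered ring of C9, C5 and the three tether carbons. The two rings share the C5-C9 bond.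

Two bonds are new on the product side: C8-C6 forms between the two methylene ends, and C5-C9 forms between the two carbons that carry the tether. Three double bonds are gone: C8-C4, C2-C5 and C6-C9 each drop to a single bond. C4-C2 rises to a double bond. In the product, C9 carries the methoxy group and no hydrogen, C5 carries one hydrogen, and both are stereocentres.

Reaction energies are differences between the reactant and the product, each at its lowest located minimum; the comparison is of electronic energies in the gas phase; one set of geometries, optimised at B3LYP-D3(BJ)/def2-SVP, serves both levels. For this step the calculation gives a reaction energy of -26.0 kcal/mol at M06-2X/def2-TZVP and of -29.3 kcal/mol at ωB97M-V/def2-TZVP: a shift of -3.3 kcal/mol. In this class, with 360 steps counted, the shift has its median at -3.2 kcal/mol; -4.0 kcal/mol to -2.5 kcal/mol holds eight of ten; this step is among those counted and lies inside that span. Given a further step of the class, the reaction energy at ωB97M-V/def2-TZVP is estimated as the one at M06-2X/def2-TZVP less 3.2 kcal/mol, allowing 0.8 kcal/mol (how far the span above reaches from its median); that margin is on the change of level alone. This step by the rule: -26.0 kcal/mol less 3.2 kcal/mol comes to -29.2 kcal/mol; the value computed at ωB97M-V/def2-TZVP is -29.3 kcal/mol; the difference, 0.1 kcal/mol, is inside the margin.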